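`CO[C@H:2]1[C:7](=O)[CH:5]=[C:8]1C1CC1`

A methoxy group sits on C2 and a cyclopropyl group on C8 in the step drawn as `CO[C@H:2]1[C:7](=O)[CH:5]=[C:8]1C1CC1>>CO/[CH:2]=[C:8](\C1CC1)[CH:5]=[C:7]=O`. As drawn, from left to right, this step is an electrocyclic ring opening of a cyclobutenone to a vinylketene. The reactant `CO[C@H:2]1[C:7](=O)[CH:5]=[C:8]1C1CC1` has a four-membered ring of C2, C7, C5 and C8. C2 carries the methoxy oxygen and one hydrogen, and it is bonded to the carbonyl carbon C7 and to C8. C5 carries one hydrogen and is joined to C8 by the double bond of the ring. The product `CO/[CH:2]=[C:8](/[CH:5]=[C:7]=O)C1CC1` is an open chain. C7-C2 breaks, and this single cut opens the ring. C8-C2 rises to a double bond, which places the methoxy group on an alkene carbon. C5-C8 drops to a single bond, leaving the cyclopropyl group on C8 as a branch of the chain. C7-C5 rises to a double bond, and C7 ends as the ketene carbon, double-bonded to C5 and to its oxygen. No structure was relaxed in a solvent model: each such model acts on the gas-phase geometries as they are; each barrier stands above the reactant at its lowest located minimum; the level is B3LYP-D3(BJ)/def2-SVP throughout, and the kind of energy is electronic. In the gas phase this step's barrier is 20.9 kcal/mol; in a conductor-like polarizable continuum model of acetonitrile it is 22.0 kcal/mol; the shift with the change of medium is +1.1 kcal/mol. Across the 919 steps counted in this class, the same change of medium shifts the barrier by +1.4 kcal/mol in the median, and by +0.4 kcal/mol to +2.1 kcal/mol in eight of ten; this step is one of the counted; it lies within that span. Turning to a further step of this class, the barrier in the conductor-like model of acetonitrile is estimated as the one in the gas phase plus 1.4 kcal/mol, in most cases within 1.0 kcal/mol, the span's greatest distance from the median; that margin is on the change of medium alone; with 1.0 kcal/mol of margin on 1.4 kcal/mol, eight cases of ten share the sign of the shift, while its size runs from +0.4 kcal/mol to +2.1 kcal/mol. Taking this step as the case, 20.9 kcal/mol plus 1.4 kcal/mol is 22.3 kcal/mol; the barrier computed in the conductor-like model of acetonitrile is 22.0 kcal/mol; the two lie 0.3 kcal/mol apart, inside the margin; the barrier in the gas phase, left as it is, lies 1.1 kcal/mol from the value computed in the conductor-like model of acetonitrile.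

How often such an estimate holds was counted on some computed cases of the class; for further cases it may hold less often.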